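`C[c:5]1[n:3][cH:6][n:9](N)[cH:1]1`

One bond has to be made: N9-C5 forms. Nothing is broken as drawn. I start from `C[c:5]1[n:3][cH:6][n:9](N)[cH:1]1`, a five-membered ring with a methyl group on C5 and an amino group on N9. In that ring N9 is joined to C1 and to C6, and C1 is joined to C5. So the new bond runs across the ring and ties N9, C1 and C5 to one another.

Now the product, `C[C@@:5]12[N:3]=[CH:6][N@+:9]1(N)[CH-:1]2`. N9 carries a formal positive charge there, and C1 a formal negative one. C6-N3 rises from an aromatic to a double bond, and C1-C5 drops to a single bond. The methyl group stays on C5 and the amino group stays on N9. I accept that picture and move on.

At the saddle point the reacting atoms form a ring of three atoms. That is the shape I carry into the energies.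

The saddle point and the minima on both sides of it were optimised at B3LYP-D3(BJ)/def2-SVP. Every other level here is a single point on those structures. I need a convention before any energy appears: unless something else is named, an energy here is an electronic energy at B3LYP-D3(BJ)/def2-SVP in the gas phase, and a barrier is counted from the minimum at the reactant end of the path.

What is open? How high is the climb to this saddle point? How does the number move when the level changes and the structures stay put? Where does the product end of the path lie?

I take the barriers one level after another. At the geometry's own level the calculation finds a barrier of 128.7 kcal/mol in electronic energy above the minimum at the reactant end of the path at B3LYP-D3(BJ)/def2-SVP in the gas phase. Next I get a barrier of 129.7 kcal/mol in electronic energy above the minimum at the reactant end of the path at B3LYP/def2-SVP//B3LYP-D3(BJ)/def2-SVP in the gas phase. The third level in my order yields a barrier of 126.9 kcal/mol in electronic energy above the minimum at the reactant end of the path at M06-2X/def2-TZVP//B3LYP-D3(BJ)/def2-SVP in the gas phase. The fourth returns a barrier of 124.5 kcal/mol in electronic energy above the minimum at the reactant end of the path at ωB97M-V/def2-TZVP//B3LYP-D3(BJ)/def2-SVP in the gas phase.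

Now the far end of the path, same order. The step has a 117.5 kcal/mol reaction energy in electronic energy between the minima at the two ends of the path at B3LYP-D3(BJ)/def2-SVP in the gas phase. Then comes a 118.5 kcal/mol reaction energy in electronic energy between the minima at the two ends of the path at B3LYP/def2-SVP//B3LYP-D3(BJ)/def2-SVP in the gas phase. After that I read a 112.8 kcal/mol reaction energy in electronic energy between the minima at the two ends of the path at M06-2X/def2-TZVP//B3LYP-D3(BJ)/def2-SVP in the gas phase. The fourth entry is a 111.4 kcal/mol reaction energy in electronic energy between the minima at the two ends of the path at ωB97M-V/def2-TZVP//B3LYP-D3(BJ)/def2-SVP in the gas phase.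

Only now the shifts against the geometry's own level. In electronic energy in the gas phase, the change from B3LYP-D3(BJ)/def2-SVP to B3LYP/def2-SVP//B3LYP-D3(BJ)/def2-SVP raises the barrier, counted from the minimum at the reactant end of the path, by 1.1 kcal/mol. In electronic energy in the gas phase, the change from B3LYP-D3(BJ)/def2-SVP to M06-2X/def2-TZVP//B3LYP-D3(BJ)/def2-SVP lowers the barrier, counted from the minimum at the reactant end of the path, by 1.7 kcal/mol. In electronic energy in the gas phase, the change from B3LYP-D3(BJ)/def2-SVP to ωB97M-V/def2-TZVP//B3LYP-D3(BJ)/def2-SVP lowers the barrier, counted from the minimum at the reactant end of the path, by 4.2 kcal/mol.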